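`C/C1=C/[C@]23O[C@]2(CC(C)(C)[C:6]3=[O:2])[C@H](C)CC[C@@H]1O.[IrH+:5]<-1<-2<-3<-4<-5(<-[cH-]6[cH]4[cH]1[cH]3[cH]62)[O:3]CC[NH:1]5C`

Beside the metal, Ir5, you find the hydride H5 and the nitrogen N1, which carries a methyl group and H1, and a carbon chain runs from N1 to the oxygen O3. Here is the whole step: `C/C1=C/[C@]23O[C@]2(CC(C)(C)[C:6]3=[O:2])[C@H](C)CC[C@@H]1O.[IrH+:5]<-1<-2<-3<-4<-5(<-[cH-]6[cH]4[cH]1[cH]3[cH]62)[O:3]CC[NH:1]5C>>C/C1=C/[C@]23O[C@]2(CC(C)(C)[C@@H:6]3[OH:2])[C@H](C)CC[C@@H]1O.[Ir+:5]1<-2<-3<-4<-5(<-[cH]6[cH-]2[cH]5[cH]3[cH]46)[N:1](C)CC[O:3]1`. Both energies and geometries were taken from OrbMol v2, which is a neural network potential. How do you read the drawing? Arrows mark ligand atoms that lend electrons to the metal, and neighbouring carbons with arrows are held side-on as one unit. What sits on the metal? At the start Ir5 holds cyclopentadienyl and an amino alkoxide. What charge does the pair carry? The whole is neutral, as the charges drawn on the metal and on its ring cancel. How do the partners stand? At the start and at the end the two molecules lie together as a single complex.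

Now turn to the other partner. C6 holds O2 by a double bond, and its neighbours in a carbon ring are a carbon with two methyl groups and a carbon of an epoxide. That epoxide also belongs to a second carbon ring, which holds an alkene and a hydroxyl group. As drawn, the step is a transfer of two hydrogens, one from iridium and one from nitrogen, to a carbonyl group. Which bonds change? As drawn, C6-H5 and O2-H1 form, and Ir5-H5 and N1-H1 break. On the far side of the drawing, Ir5, N1 and O3 still stand in one ring with the carbon chain.

The drawing leaves questions open. Do the two hydrogens travel in step? The hydride still bridges metal and carbon at the transition state, nearer to carbon, while the proton is on the move. Follow H5 first. In the starting form Ir5-H5 is 1.58 Å, at the top of the barrier 1.96 Å. At the top of the barrier C6-H5 is 1.18 Å, in the final form 1.10 Å. The angle Ir5-H5-C6 is 151° at the top of the barrier. Then follow H1. N1-H1 moves from 1.02 Å in the starting form to 1.17 Å at the top of the barrier. At the top of the barrier the angle N1-H1-O2 comes to 169°. In the final form O2-H1 comes to 0.97 Å. The saddle-point length of O2-H1 is left out, as the method fixes it less well. And the carbonyl group? At the top of the barrier O2-C6 is 1.33 Å; it is 1.21 Å in the starting form and 1.42 Å in the final form. And the ring around the metal? Ir5-N1 passes from 2.15 Å in the starting form to 2.09 Å at the top of the barrier and to 1.94 Å in the final form. At the top of the barrier Ir5-O3 reads 1.98 Å; it is 2.05 Å in the starting form and 1.96 Å in the final form.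

Now for the energies. OrbMol v2 approximates ωB97M-V/def2-TZVPD, and a small network trained at that level on similar steps corrected its electronic energies. What do these energies hold? Electronic energies include no zero-point energy, and a hydrogen moves in this step. Gas-phase electronic energy is meant, measured from the first minimum. The step needs a climb of 16.8 kcal/mol to the saddle point. The barrier counts from one conformer and arrangement of the partners, and a lower one may exist. The end lies 3.7 kcal/mol above the start, which leaves 13.1 kcal/mol for the reverse step.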